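Draw the two starting lactones side by side, `C[C:1]1=[C:3](c2ccncc2)[CH2:6][C:9](=O)[O:5][CH2:8]1` and `C[C:1]1=[C:3](F)[CH2:6][C:9](=O)[O:5][CH2:8]1`, and both show a six-membered ring with a carbon-carbon double bond in it. That double bond runs between C1, which carries a methyl group, and C3, which carries the one group that differs: a 4-pyridyl ring in one member, a fluorine in the other. Next to C3 stands the methylene carbon C6, joined to the carbonyl carbon C9; on the other side of the ring, the methylene carbon C8 is joined to the ring oxygen O5. The reaction takes out carbon dioxide: C6-C9 breaks, C8-O5 breaks, C9-O5 rises to a double bond, C6-C3 rises to a double bond, C1-C8 rises to a double bond and C3-C1 drops to a single bond. What remains is the diene `[CH2:8]=[C:1](C)[C:3](=[CH2:6])c1ccncc1` or `[CH2:8]=[C:1](C)[C:3](=[CH2:6])F`. The varied group thus sits directly on a reacting atom, C3, which changes its bonds to both C1 and C6.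

The forecaster reasoned that the barrier would report on how well the group on C3 supports the new double bond and the delocalisation building up at C3 and C6. It expected the 4-pyridyl ring to conjugate with the growing diene and to stabilise the transition state more than the starting lactone. The forecaster judged that fluorine would do little to delocalise the transition state and might slightly raise the barrier through inductive withdrawal. The forecaster concluded that the 4-pyridyl member would have the lower barrier, with a clear gap between the two members.

Unless something else is named, an energy here is an electronic energy at ωB97M-V/def2-TZVP on geometries from B3LYP-D3(BJ)/def2-SVP in the gas phase, and a barrier is counted from the reactant at its lowest located minimum. The blind forecast that the 4-pyridyl member would have the lower barrier does not hold: the barrier in electronic energy above the reactant at its lowest located minimum at ωB97M-V/def2-TZVP//B3LYP-D3(BJ)/def2-SVP in the gas phase for the 4-pyridyl member, 45.2 kcal/mol, is higher than that for the fluoro member, 43.4 kcal/mol. Turning to the size of the gap, the blind forecast of 2.5 kcal/mol for the gap by which the 4-pyridyl member would lie below the other, both barriers taken in electronic energy above the reactant at its lowest located minimum at ωB97M-V/def2-TZVP//B3LYP-D3(BJ)/def2-SVP in the gas phase, came out 4.3 kcal/mol too large. With fluorine swapped for the 4-pyridyl group on C3, the barrier in electronic energy above the reactant at its lowest located minimum at ωB97M-V/def2-TZVP//B3LYP-D3(BJ)/def2-SVP in the gas phase of the 4-pyridyl member lies 1.8 kcal/mol above that of the fluoro member. For comparison, the barrier in electronic energy above the reactant at its lowest located minimum at B3LYP-D3(BJ)/def2-SVP in the gas phase for the fluoro member, 38.5 kcal/mol, and that for the 4-pyridyl member, 39.2 kcal/mol, are about the same.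

What do the two transition states look like? Charges are IAO charges and bond orders are Wiberg bond orders in the IAO basis, at B3LYP-D3(BJ)/def2-SVP. Placed along the reaction path, the transition state is central in both members. Then comes C6-C9, the breaking bond on the carbon beside C3. Set the two members next to each other and the two members are about the same in the C6-C9 distance, the charge on C8, the charge on O5 and the charge on C9, all at the transition state. C8 stands next to C1, and the other breaking bond, C8-O5, starts there. C8-O5 at the transition state of the fluoro member, 2.19 Å, is shorter than that bond at the transition state of the 4-pyridyl member, 2.23 Å. Each member also has its own balance between the two breaking bonds. At the transition state of the fluoro member, C8-O5 is further along than C6-C9, and at the transition state of the 4-pyridyl member, C6-C9 is less advanced than C8-O5.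

The step ends at the diene and carbon dioxide as separate molecules. The reaction energy in electronic energy between the separate, relaxed molecules of the two sides at ωB97M-V/def2-TZVP//B3LYP-D3(BJ)/def2-SVP in the gas phase for the fluoro member, 0.7 kcal/mol, is lower than that for the 4-pyridyl member, 2.7 kcal/mol.

That leaves C6, the atom beside the varied group, and its charge at each transition state. The charge on C6 at the transition state of the 4-pyridyl member, -0.31 e, is more positive than that at the transition state of the fluoro member, -0.35 e. Does the charge on C6 go along with the barrier in this pair?

In this pair the lower barrier in electronic energy above the reactant at its lowest located minimum at ωB97M-V/def2-TZVP//B3LYP-D3(BJ)/def2-SVP in the gas phase goes with the more negative charge on C6 at the transition state.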